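Look at the reactant, `[NH2:1][c:3]1[cH:7]c[nH][c:9]1O`, and see what sits on the reacting atoms. You have a five-membered ring holding one nitrogen with its hydrogen. C9 carries a hydroxy group. Its neighbour C3 carries the amino group, whose nitrogen is N1. On the other side of C3 stands C7, a ring carbon with one hydrogen. Now the product, `O[C:9]1=[C-:3][NH2+:1][CH:7]=CN1`. The ring has six members, and N1 has become one of them, placed between C3 and C7. What must happen for that? N1-C7 forms and C3-C7 breaks. As drawn, N1 keeps both hydrogens and bears a positive formal charge, and C3 bears a negative one. N1, C3 and C7 make up the three-membered ring of reacting atoms at the transition state. With labels the step is `O[c:9]1[nH]c[cH:7][c:3]1[NH2:1]>>O[C:9]1=[C-:3][NH2+:1][CH:7]=CN1`.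

What would you expect with nothing but these drawings? A forecaster who saw only the structures reasoned that the product should lie high above the reactant. It reasoned that the charges are separated, that the carbanion has no support, and that the stabilization of the five-membered ring would be gone. The forecaster concluded that the transition state should therefore be late. It reasoned that C7 would need the lone pair of N1 to stay bound as it departs, so the bond to nitrogen was expected to change ahead of the carbon-carbon bond. The bridged three-ring arrangement was expected to be only a passing point, so the path should run in one stage. On the same grounds the forecaster expected a very large barrier.

Two conventions before we walk the path. For the energies, energies are given in electronic energy at B3LYP-D3(BJ)/def2-SVP in the gas phase, unless something else is named, and a barrier is counted from the minimum at the reactant end of the path. For the bonds, by bond order is meant the Wiberg bond order in the IAO basis, by charge the IAO charge.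

Where do N1 and C7 stand on the way up, and what does C3-C7 look like there? The calculation gives a point for this: at 26% of the stretch of the path in which the bonds change the electronic energy at B3LYP-D3(BJ)/def2-SVP in the gas phase is 82.7 kcal/mol above the minimum at the reactant end of the path, with N1-C7 at 1.94 Å (bond order 0.19), C3-C7 at 1.49 Å (1.07).

Keep your eye on the same two bonds and move to the region of the summit. There, at 74% of that stretch the energy is 103.4 kcal/mol, with N1-C7 at 1.48 Å (bond order 0.86), C3-C7 at 1.79 Å (0.64).

Where exactly is the summit? According to the calculation, the transition state lies at 73% of the stretch of the path in which the bonds change. On its position: the blind forecast that the transition state would be late holds: judged by how far the bond changes have come, the transition state is late.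

Do the two bonds change together or one after the other? Take each bond's own mark on the path. For the new bond, N1-C7 reaches half of its change at 42% of the stretch of the path in which the bonds change. For the old one, C3-C7 reaches half of its change at 73% of that stretch. On the sequence: the blind forecast that N1-C7 would change before C3-C7 along the path holds: along the path N1-C7 changes before C3-C7.

How many stages does the path have? On its shape: the forecast that the path would run in one stage holds: the path has a single stage.

How high is the climb? The calculation gives a barrier of 103.5 kcal/mol in electronic energy above the minimum at the reactant end of the path at B3LYP-D3(BJ)/def2-SVP in the gas phase. With the second functional on the same geometries it gives a barrier of 102.5 kcal/mol in electronic energy above the minimum at the reactant end of the path at ωB97M-V/def2-TZVP//B3LYP-D3(BJ)/def2-SVP in the gas phase. On the height: the blind forecast of 72.0 kcal/mol for the barrier in electronic energy above the minimum at the reactant end of the path at B3LYP-D3(BJ)/def2-SVP in the gas phase came out 31.5 kcal/mol too low.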